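On seeing the structures, the forecaster thought of charge. The step as drawn is `[Br:7][CH2:3]CCC[N:2]([C@H](c1oc(-c2ccccc2)nn1)c1ccc[nH]1)Cc1ccccc1>>[Br-:7].[CH2:3]1[N+:2](Cc2ccccc2)([C@H](c2oc(nn2)-c2ccccc2)c2ccc[nH]2)CCC1`. In kind, the step is a cyclisation in which an amine drives out bromide from its own chain. C3-N2 forms and Br7-C3 breaks. The neutral reactant gives bromide and an ammonium cation.

The forecaster reasoned that only the attraction between the departing bromide and the developing ammonium centre would stabilise this separation of charge. It reasoned that the transition state should be late and strongly polarised. The forecaster pictured N2 attacking C3 from the rear. The forecaster judged that the four-carbon chain would favour the step with a nearly collinear approach. The forecaster thought that little entropy would be lost beyond freezing a few rotors. Against this, N2 was expected to be a poor nucleophile, its donor power lowered by the oxadiazole ring on the branched carbon. The pyrrole hydrogen on nitrogen might lean toward the departing bromide and help a little. The forecaster weighed these effects against each other and expected a barrier that would remain below those of intermolecular cases. The forecaster reasoned that Br7-C3 should be strongly stretched at the transition state because the step would be uphill in charge separation. It argued that C3-N2 should be advanced there and slightly lengthened by the groups on N2.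

The neural network potential OrbMol v2 provided both energies and geometries. Throughout, values are gas-phase free energy (low modes after Grimme, 298 K, 1 atm), measured from the path's first minimum, where nothing else is named. For this ring closure the calculation arrives at a barrier of 30.0 kcal/mol. The blind guess of 25.0 kcal/mol for the barrier was 5.0 kcal/mol too low. Over the whole step the computed balance is a reaction energy of 4.9 kcal/mol, between the two end minima, the products staying together as an ion pair. The path was followed from a single initial conformer.

In the reactant the optimised structure has a Br7-C3 distance of 1.95 Å at the start of the path. The transition state shows Br7-C3 at 2.55 Å in the transition state. The forecast of 2.60 Å for Br7-C3 turned out 0.05 Å too long. The Wiberg bond orders were taken from GFN2-xTB. The calculated saddle point carries a Br7-C3 bond order of 0.52 in the transition state and a C3-N2 bond order of 0.35. In the product the calculation places C3-N2 at 1.51 Å at the product end. The saddle point has a C3-N2 distance of 2.03 Å in the transition state. The forecast of 2.05 Å for C3-N2 turned out 0.02 Å too long. The potential imitates ωB97M-V in def2-TZVPD. The reaction energy is uphill only because nothing solvates the ions in the gas phase: in a polar solvent such a ring closure runs downhill, to the ammonium salt.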